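`CNC(=O)[C@@:1]12[C@@H](C(N)=O)C[C@@H:6]([N:4]=[N:8]1)[N:7]=[N:2]2`

Bridgehead C1 carries a secondary amide group and is bonded to a ring carbon with a primary amide group, whereas bridgehead C6 carries one hydrogen and has a methylene neighbour, as the labelled reaction shows: `CNC(=O)[C@@:1]12[C@@H](C(N)=O)C[C@@H:6]([N:4]=[N:8]1)[N:7]=[N:2]2>>CNC(=O)[C:1]1=[N:8][N:4]=[CH:6]C[C@@H]1C(N)=O.[N:7]#[N:2]`. Three bridges join C1 and C6: N2 and N7 make up one nitrogen-nitrogen double bond, N8 and N4 a second, and the third bridge holds two carbons. Each pair of bridges closes a six-membered ring. C1-N2 and N7-C6 break, and N2-N7 rises to a triple bond in the departing dinitrogen. In the remaining six-membered ring, C1-N8 and C6-N4 rise to double bonds, while N4-N8 drops to a single bond. The step drawn here, read from left to right, is a retro-Diels-Alder loss of dinitrogen from the bridged adduct of an azine and an alkene or allene.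

From these structures one would expect a strongly exothermic fragmentation, because a very stable dinitrogen molecule should form. The forecaster reasoned that the transition state should therefore be early. The forecaster reasoned that this step should be facile. The two ends should differ. The forecaster argued that the carbonyl beside C1 would stabilise any partial charge or radical character developing as C1-N2 lengthened. C6 was thought to have no comparable stabilisation. The forecaster concluded that C1-N2 would loosen before N7-C6. It expected a single concerted event through one transition state, with no discrete intermediate and no shoulder on the descent.

For the numbers that answer these points, the level is B3LYP-D3(BJ)/def2-SVP in the gas phase, the energies are given in electronic energy and a barrier is counted from the minimum at the reactant end of the path, unless something else is named. The bond orders are of Wiberg's kind, in the IAO basis. How many stages does the path have? The blind forecast that the path would run in one stage holds: the path has a single stage. The bonds to watch along the path are C1-N2 and N7-C6: 26% into the stretch of the path in which the bonds change, the electronic energy at B3LYP-D3(BJ)/def2-SVP in the gas phase stands at 5.6 kcal/mol above the minimum at the reactant end of the path; C1-N2 is 1.84 Å long (bond order 0.55), N7-C6 is 1.71 Å long (0.65). How high is the barrier? The calculation gives a barrier of 8.9 kcal/mol at ωB97M-V/def2-TZVP//B3LYP-D3(BJ)/def2-SVP in the gas phase, in electronic energy, above the minimum at the reactant end of the path. Beside it stands a barrier of 5.6 kcal/mol at B3LYP-D3(BJ)/def2-SVP in the gas phase, in electronic energy, above the minimum at the reactant end of the path. The blind forecast of 15.0 kcal/mol for the barrier in electronic energy above the minimum at the reactant end of the path at B3LYP-D3(BJ)/def2-SVP in the gas phase was 9.4 kcal/mol too high.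

Where does the transition state lie? 26% of the stretch of the path in which the bonds change lies before the transition state. The blind forecast that the transition state would be early holds: the two breaking bonds have made 36% of their change in bond order at the transition state, on average: by that measure (under 40% early, over 60% late) it is early; where it lies on the way, in per cent of the stretch, is another measure. Do C1-N2 and N7-C6 change together or one after the other? C1-N2 has made half of its change by 32% of the stretch of the path in which the bonds change, and N7-C6 has made half of its change by 38% of that stretch. The blind forecast that C1-N2 would change before N7-C6 along the path has the numbers leaning in its favour: they put C1-N2 ahead, though not by enough on every measure for a firm call.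

The same two bonds, C1-N2 and N7-C6, are then looked at once more: 97% into the stretch of the path in which the bonds change, the electronic energy at B3LYP-D3(BJ)/def2-SVP in the gas phase stands at 25.6 kcal/mol below the minimum at the reactant end of the path; C1-N2 is 2.44 Å long (bond order 0.05), N7-C6 is 2.45 Å long (0.05). At 97% of that stretch the path is not yet at its end: the energy there lies 15.6 kcal/mol above the minimum at the product end of the path. The step as a whole has a -41.2 kcal/mol reaction energy at B3LYP-D3(BJ)/def2-SVP in the gas phase, in electronic energy, between the minima at the two ends of the path.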